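Question: which bonds change when the two ketenes of this step join, and what does the calculation put between the two sides? The ketene `O=[C:7]=[CH:8]Cl` bears a chlorine and a hydrogen on C8, next to its central carbon C7, and the ketene `CC(C)[C:5](C)=[C:1]=O` bears a methyl and an isopropyl group on C5, next to its central carbon C1. The product side is one molecule, `CC(C)[C@@:5]1(C)[C:7](=O)[C@@H:8](Cl)[C:1]1=O`. As drawn, from left to right, this step is a [2+2] cycloaddition of two ketenes to a cyclobutane-1,3-dione. Each ketene brings a cumulated unit to the step: C8 is double-bonded to C7 and C7 to its oxygen, while C5 is double-bonded to C1 and C1 to its oxygen. Two bonds form, and each joins a carbon of one ketene to a carbon of the other. C8-C1 is the new bond from the chlorine-bearing carbon to the central carbon of the other ketene. C7-C5 is the new bond from the central carbon of the chlorine-bearing ketene to the carbon with the methyl and isopropyl groups. C8-C7 drops to a single bond, and C5-C1 drops to a single bond. The carbons C1, C5, C7 and C8 make up a four-membered ring in the product, where C1 and C7 are ketone carbons lying across the ring from each other. C5 is a quaternary carbon, and C5 and C8 are stereocentres, each drawn with a defined configuration. Everything here is at B3LYP-D3(BJ)/def2-SVP in the gas phase, the geometries and harmonic frequencies too; the class is one in which two molecules become one; both reaction energies are taken between the separate, relaxed molecules of the two sides, the reactant side's energy being taken off the product side's. This step has an electronic reaction energy of -35.1 kcal/mol; with zero-point energy it stands at -31.6 kcal/mol: a correction of +3.5 kcal/mol. Every vibration keeps some energy even at absolute zero, its zero-point energy; where two molecules join, part of their translation and rotation turns into new vibrations, which add to the product side's zero-point energy. Leaving the class aside and counting all 22,029 computed steps in which two molecules become one, none larger than 28 non-hydrogen atoms, the corrections have their median at +4.5 kcal/mol; +3.4 kcal/mol to +5.6 kcal/mol holds four in five; without a class to go by, the estimate is the electronic reaction energy plus 4.5 kcal/mol, give or take 1.1 kcal/mol. That count is mostly of cycloadditions, though, and a whole class of any kind can lie outside its margin. The 52 steps counted for this class have their median correction at +3.4 kcal/mol, and four in five of the corrections lie between +3.2 kcal/mol and +3.7 kcal/mol; this step lies inside that range. To estimate the reaction energy with zero-point energy of a further step of this class, add 3.4 kcal/mol to its electronic reaction energy and allow 0.3 kcal/mol, that range's farthest reach from its median; the two margins come from how far the corrections scatter; the error of the level itself is in neither. For this step the coarser estimate is -30.6 kcal/mol, the computed value -31.6 kcal/mol: 1.0 kcal/mol away, inside the coarser rule's margin of 1.1 kcal/mol. With the class known, -35.1 kcal/mol plus 3.4 kcal/mol comes to -31.7 kcal/mol, which leaves 0.1 kcal/mol to the computed -31.6 kcal/mol, inside the class's margin of 0.3 kcal/mol; the nearer estimate is the class's.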